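`O=c1o[cH:2][cH:5][cH:1][cH:3]1.c1coc([CH:4]=[CH2:6])n1>>O=C1O[C@H:2]2[CH:5]=[CH:1][C@@H:3]1[C@H:4](c1ncco1)[CH2:6]2`

`O=c1o[cH:2][cH:5][cH:1][cH:3]1.Cc1ccc([CH:4]=[CH2:6])cc1>>Cc1ccc([C@H:4]2[C@@H:3]3C(=O)O[C@@H:2]([CH:5]=[CH:1]3)[CH2:6]2)cc1`

Each of the two reactions drawn here, read from left to right, is a Diels-Alder reaction of a 2-pyrone with an alkene.

The oxazol-2-yl member and the 4-methylphenyl member share one diene, the pyrone: a six-membered ring of five carbons and one oxygen. Its carbonyl carbon is bonded to the ring oxygen and to C3, and the ring oxygen is also bonded to C2. The four carbons C3, C1, C5 and C2 make up the diene, drawn with double bonds between C3 and C1 and between C5 and C2. Each partner is an alkene, with C4 doubly bonded to the methylene end C6. In the same step, C3-C4 forms and C2-C6 forms, and no bond breaks. C3-C1, C5-C2 and C4-C6 each drop to a single bond, and C1-C5 rises to a double bond.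

The group that changes sits on C4, an atom that gains a bond. In the oxazol-2-yl member it is a five-membered ring of three carbons, one nitrogen and one oxygen, attached to C4 through the carbon between the nitrogen and the oxygen. In the 4-methylphenyl member it is a six-membered carbon ring with a methyl group on the carbon opposite the attachment to C4. Each product is a bridged bicyclic lactone. Its bridgehead atoms C2 and C3 are joined by three bridges of two atoms each: C5 and C1, with their double bond; the ring oxygen and the carbonyl carbon; and C6 and C4, which still bears the group.

The kind of energy and the medium stay the same throughout: electronic energy, in the gas phase; one set of geometries, from B3LYP-D3(BJ)/def2-SVP, serves both levels; at 1.0 kcal/mol or less a gap counts as too close to call; the zero of both barriers is the separated molecules. At B3LYP/def2-SVP the barrier is 22.7 kcal/mol for the oxazol-2-yl member and 24.3 kcal/mol for the 4-methylphenyl member: the oxazol-2-yl member has the lower barrier, by 1.6 kcal/mol. The barriers at B3LYP-D3(BJ)/def2-SVP are 12.6 kcal/mol for the oxazol-2-yl member and 13.3 kcal/mol for the 4-methylphenyl member; the gap, 0.7 kcal/mol, is too close to call. The oxazol-2-yl member's barrier moves by -10.1 kcal/mol from B3LYP/def2-SVP to B3LYP-D3(BJ)/def2-SVP, the 4-methylphenyl member's by -11.0 kcal/mol; the gap, the 4-methylphenyl member's barrier less the oxazol-2-yl member's, goes from +1.6 kcal/mol to +0.7 kcal/mol: a move of 0.9 kcal/mol. For the 178 pairs counted in this class, which 125 reactions make up, barriers move by 11.0 kcal/mol in the median, gaps by 0.8 kcal/mol, each taken without its sign; in eight of ten pairs the gap moves by 1.4 kcal/mol at most; among the 122 pairs with a called gap at B3LYP/def2-SVP the order is the same at B3LYP-D3(BJ)/def2-SVP for 107, the other way round for 1 and too close to call for 14; the count takes in this pair too. As for a further pair of this class, what the gap is at B3LYP/def2-SVP serves as the estimate at B3LYP-D3(BJ)/def2-SVP, and eight of ten stay within 1.4 kcal/mol of that; a barrier by itself moves by 11.0 kcal/mol in the median, at least twice as far as a gap (0.8 kcal/mol); the 1.4 kcal/mol comes from the spread of the gaps' moves and says nothing of the error of either level. Worked on this pair: a move of 0.9 kcal/mol, within the allowance of 1.4 kcal/mol; the order of the two is called at B3LYP/def2-SVP and too close to call at B3LYP-D3(BJ)/def2-SVP.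

How often such an estimate holds was counted on some computed cases of the class; for further cases it may hold less often.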